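`C[S@:6]([CH2:2][C:4](Cl)=[CH2:5])=[O:9]>>C[S:6][O:9][CH2:5][C:4](Cl)=[CH2:2]`

`C[S@:6]([CH2:2][C:4](C=O)=[CH2:5])=[O:9]>>C[S:6][O:9][CH2:5][C:4](C=O)=[CH2:2]`

As drawn, from left to right, either reaction is a [2,3]-sigmatropic rearrangement of an allylic sulfoxide or selenoxide (the Mislow-Evans type).

The single change between the two structures is the group on C4: a chlorine atom in the chloro member, a formyl group in the formyl member. Each reactant is a methyl sulfoxide whose sulfur, S6, carries O9 and is joined through the methylene carbon C2 to C4, and C4 is double-bonded to the terminal methylene carbon C5. In both reactions C5-O9 forms and C2-S6 breaks; C4-C2 rises to a double bond, C5-C4 drops to a single bond, and S6-O9 drops to a single bond. The changed group stands on C4, an atom that belongs to neither the forming nor the breaking bond but is bonded directly to both C2 and C5, where those bonds end. Each product is a sulfenate ester: S6 keeps its methyl group and stays bonded to O9, O9 is bonded to C5, and C2 is now the terminal methylene carbon, with the chloro or formyl group still on C4.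

Each structure is the one optimised at B3LYP-D3(BJ)/def2-SVP, whatever the level of its energy; either member's barrier starts from the reactant at its lowest located minimum; at 1.0 kcal/mol or less a gap counts as too close to call; every barrier below is an electronic energy in the gas phase.

The chloro member's barrier stands at 26.3 kcal/mol and the formyl member's at 23.5 kcal/mol at M06-2X/def2-TZVP: the two lie 2.8 kcal/mol apart, and the formyl member has the lower barrier.

At ωB97M-V/def2-TZVP the barrier is 26.9 kcal/mol for the chloro member and 24.2 kcal/mol for the formyl member; the gap is 2.7 kcal/mol, and the lower barrier is the formyl member's.

The barriers move by +0.6 kcal/mol for the chloro member and by +0.7 kcal/mol for the formyl member between M06-2X/def2-TZVP and ωB97M-V/def2-TZVP; the formyl member's barrier less the chloro member's makes a gap of -2.8 kcal/mol before the change and of -2.7 kcal/mol after, a move of 0.1 kcal/mol.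

With 131 pairs of 119 reactions of this class counted, a gap moves by 0.2 kcal/mol in the median where a barrier moves by 0.6 kcal/mol (sizes alone), and by 0.4 kcal/mol or less in eight pairs of ten; of the 78 pairs with a called gap at M06-2X/def2-TZVP the order is the same at ωB97M-V/def2-TZVP for 75, the other way round for none and too close to call for 3; this pair is among those counted.

Where a further pair of the class comes in, the gap at M06-2X/def2-TZVP stands for the gap at ωB97M-V/def2-TZVP, give or take 0.4 kcal/mol in eight cases of ten; the barriers themselves move at least twice as far: 0.6 kcal/mol in the median against 0.2 kcal/mol; how true either level is lies outside these numbers.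

For this pair the gap's move is 0.1 kcal/mol: within the 0.4 kcal/mol that covers eight cases of ten; the pair's order holds: the formyl member has the lower barrier at M06-2X/def2-TZVP and at ωB97M-V/def2-TZVP.

How often such an estimate holds was counted on some computed cases of the class; for further cases it may hold less often.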